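What has to happen to the bonds in this reaction: `N#Cc1cccc([C:9]2=[CH:1][CH2:7][S:2](=O)(=O)[CH2:8][CH:3]=[CH:5]2)c1>>N#Cc1cccc(/[C:9]([CH:1]=[CH2:7])=[CH:5]/[CH:3]=[CH2:8])c1.O=[S:2]=O`?

C7-S2 and C8-S2 have to break, and every bond that remains joins atoms already bonded in the reactant. As drawn, from left to right, this step is a cheletropic loss of sulfur dioxide from a 2,7-dihydrothiepine 1,1-dioxide to a hexa-1,3,5-triene whose middle double bond is cis along the chain.

Start with the reactant. Its seven-membered ring runs S2, C7, C1, C9, C5, C3, C8 and back to S2, with double bonds at C1-C9 and C5-C3. S2 carries two oxygens besides its two ring carbons. C7 and C8 are the methylene carbons on sulfur, each with two hydrogens, while C1, C3 and C5 each carry one hydrogen. C9 carries no hydrogen: its substituent is a phenyl ring with a cyano group meta to the point of attachment. One carbon, C1, stands between C9 and C7; two carbons, C5 and C3, stand between C9 and C8.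

When S2 leaves with its two oxygens as sulfur dioxide, C7 and C8 each become a methylene end of an open chain. C7-C1 rises to a double bond, C3-C8 rises to a double bond, and C9-C5 rises to a double bond as well; C1-C9 drops to a single bond and C5-C3 drops to a single bond. The organic product, `[CH2:8]=[CH:3]/[CH:5]=[C:9](\[CH:1]=[CH2:7])c1cccc(C#N)c1`, is the chain C7, C1, C9, C5, C3, C8, with the cyanophenyl group on C9.

Nothing was optimised in a solvent model: the gas-phase geometries are kept, and the energy in such a model is computed on them as they are; barriers are heights above the reactant at its lowest located minimum; the level is B3LYP-D3(BJ)/def2-SVP throughout, and the kind of energy is electronic. For this step a barrier of 20.2 kcal/mol in the gas phase stands beside one of 21.0 kcal/mol in a conductor-like polarizable continuum model of toluene: a change of +0.8 kcal/mol. Across the 137 steps counted in this class, the same change of medium shifts the barrier by +0.6 kcal/mol in the median, and by +0.1 kcal/mol to +0.8 kcal/mol in eight of ten; this step, itself counted, lies at the upper edge of that span. Should a further step of the class come up, to get the barrier in the conductor-like model of toluene, add 0.6 kcal/mol to the one in the gas phase; the margin that goes with the estimate is 0.5 kcal/mol, the farthest that the span runs from its median; such a margin leaves the continuum model's own error aside; the margin of this class is larger than half of its median shift (0.5 kcal/mol against 0.6 kcal/mol): in eight of ten counted steps the barrier shifts the same way, by +0.1 kcal/mol at one end and +0.8 kcal/mol at the other. Carried out on this step, the rule gives 20.2 kcal/mol plus 0.6 kcal/mol, that is 20.8 kcal/mol; the calculation in the conductor-like model of toluene gives 21.0 kcal/mol, a distance of 0.2 kcal/mol, inside the margin; had nothing been added, 0.8 kcal/mol would lie between the two. This step's gas-phase barrier is better taken from ωB97M-V/def2-TZVP, which on the same geometries gives 37.3 kcal/mol.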